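`C[O:1][C@@H:3](O)[C@@H:7]1C[O:5]1`

What has to be made and broken among O1, C3, O5 and C7 in `C[O:1][C@@H:3](O)[C@@H:7]1C[O:5]1>>C[O:1][C@@H:7]1C[O:5][C@@H:3]1O`?

The steps classed with this one are steps that start from one molecule, taken from two public data sets and computed anew; they share one pattern of bonds with it: two carbon-oxygen bonds form and two carbon-oxygen bonds break. Membership goes by the changing bonds and by which of them share an atom, not by what else the molecule bears; the largest member has 9 non-hydrogen atoms.

What does the reactant hold? It contains a three-membered ring made of C7, a methylene carbon and O5. C7 bears one hydrogen and, outside this ring, the carbon C3. C3 bears one hydrogen, a hydroxyl group and the oxygen O1, and O1 carries a methyl group, which makes a methoxy group on C3.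

Which bonds change? C3-O1 breaks, and the methoxy group leaves C3. C7-O5 breaks, and the three-membered ring opens at C7. C3-O5 forms and C7-O1 forms. Each of the two carbons takes up the oxygen that the other one held.

What is new in the product? It has a four-membered ring of C3, O5, the methylene carbon and C7, with O5 as the ring oxygen. C7 now bears the methoxy group and one hydrogen, and C3 bears the hydroxyl group and one hydrogen.

How do the reacting atoms stand at the saddle point? There O1, C3, O5 and C7 form a ring of four atoms.

The two barriers told here count from the minimum at the reactant end of the path; in this class one molecule passes through the saddle point; all at B3LYP-D3(BJ)/def2-SVP, geometries and harmonic frequencies too, as an ideal gas at 298.15 K and 1 atm. Three terms lead from the electronic barrier to the free energy of activation: zero-point energy, thermal enthalpy, and minus the temperature times the entropy, each as a change. This step's barrier is 70.3 kcal/mol in electronic energy and 68.0 kcal/mol in free energy: a correction of -2.3 kcal/mol. In the 127 steps counted for this class the median correction is -3.5 kcal/mol, four in five from -4.9 kcal/mol to -2.6 kcal/mol; this step's correction lies over that range. An estimate for a further step of the class: its electronic barrier with 3.5 kcal/mol taken off, give or take 1.4 kcal/mol; at least four counted steps in five bear that out. Checked on this step itself: 66.8 kcal/mol from the rule, 68.0 kcal/mol from the calculation, a distance of 1.2 kcal/mol, inside the margin; the margin is the greater distance from the median to an end of the range, so a step past the end nearer the median may still fall inside it.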